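Bonds to make and break, read off `CC(=O)c1ccc([C:1]#[N+:6][N-:3][CH:7]=[CH2:4])cc1>>CC(=O)c1ccc([C:1]2=[N:6][N:3]=[CH:7][CH2:4]2)cc1`: they all lie along the chain C1, N6, N3, C7, C4. The step drawn here, read from left to right, is a 1,5-electrocyclisation of an N-vinyl nitrile imine.

The reactant is an open chain hanging off a benzene ring. C1 is the chain carbon bonded to that ring, and it carries a triple bond to N6. N6 bears the formal plus charge and is bonded to N3, which bears the formal minus charge. N3 holds the vinyl group through C7: C7 carries one hydrogen and is double-bonded to C4, the terminal methylene end with two hydrogens. The benzene ring has two substituents, para to each other: this chain at C1 and an acetyl group, which lies outside the reacting atoms and is drawn the same on both sides.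

The one bond that forms is C1-C4, joining the two ends of the chain. Nothing breaks outright. C7-C4 drops to a single bond, and N3-C7 rises to a double bond. C1-N6 is drawn triple on the left and double on the right. The nitrogen-nitrogen link is drawn single on both sides, and the two formal charges are gone on the right. Hydrogens stay where they are: C7 keeps its one, C4 keeps its two.

New on the right is a neutral five-membered ring of two adjacent nitrogens and three carbons, closed by C1-C4. C1 now bears the benzene ring, N6 and C4, and C4 is a ring methylene between C1 and C7.

Gas phase, electronic energies, barriers from the reactant at its lowest located minimum; the geometries come from B3LYP-D3(BJ)/def2-SVP. The barrier of this step: 18.5 kcal/mol at B3LYP-D3(BJ)/def2-SVP; 13.9 kcal/mol at ωB97M-V/def2-TZVP; the move, -4.6 kcal/mol. Its class, 100 steps computed alike, has a median of -3.4 kcal/mol for that change, with eight of ten from -4.6 kcal/mol to -2.9 kcal/mol: this step lies at the lower edge of that span. Add the class's median to a barrier at B3LYP-D3(BJ)/def2-SVP: in eight of ten or more of these steps the sum lay within 1.2 kcal/mol of the barrier at ωB97M-V/def2-TZVP; on a next step of the class allow for as much. On this step itself 18.5 kcal/mol with the median added gives 15.1 kcal/mol, 1.2 kcal/mol from the 13.9 kcal/mol at ωB97M-V/def2-TZVP: within that allowance; without the median added the miss is 4.6 kcal/mol; this step is one of the 100 steps counted.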